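Whoever forecasts this step blind has the structures in view and nothing of the calculation: every energy, distance and charge stays hidden. The drawing in view is `C=C/[CH:7]=[N+:9](\C)[CH2-:4].C[C:6]#[C:1]c1ccoc1>>C=C[C@H:7]1[N:9](C)[CH2:4][C:1](c2ccoc2)=[C:6]1C`. As drawn, from left to right, this step is a 1,3-dipolar cycloaddition of an azomethine ylide to an alkyne. Partner A is `C=C/[CH:7]=[N+:9](/[CH2-:4])C`, which bears C4, C7 and N9, and partner B is `C[C:6]#[C:1]c1ccoc1`, which bears C1 and C6.

The drawing can be read atom by atom. In partner A, C7 carries the vinyl group and shares a double bond with N9. N9 carries a methyl group and a positive charge, and C4 is a methylene end with a negative charge. In partner B, C1 carries the furan ring and C6 carries a methyl group, with a triple bond between them. Two bonds form, C7-C6 and C4-C1, and a five-membered ring closes through C7, N9, C4, C1 and C6. In that ring C7-N9 drops to a single bond, and the drawn triple bond C6-C1 ends as the ring's double bond.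

The forecaster reasoned from the two ends of the ylide. It thought that C4 should be the readier terminus, as the unsubstituted end. It assumed, probably mistakenly, that the furan ring on C1 could support developing negative character at the neighbouring C6; the ring is placed to delocalise such charge from C1, not from C6. The forecaster concluded that C4 should pair with C1 at the closer contact. It expected C7 and C6 to stand at a longer distance, since the vinyl group and the methyl group should keep those two atoms apart. The forecaster argued that the step should release a great deal of energy, because two pi bonds would become two sigma bonds and the ylide's separated charges would be quenched. The forecaster inferred that the transition state should lie early, with both forming bonds still long. For the height of the climb, the forecaster judged the ylide a reactive dipole and the internal alkyne a moderately activated partner. It reasoned that bringing the two partners into order would carry an entropic cost. The forecaster concluded with a figure for the free energy barrier above the complex of the two partners.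

What, then, does the path look like? The calculation locates a saddle point with a single imaginary frequency of 289i cm-1, and the path has a single stage. The reacting atoms at this transition state form a ring of five atoms.

The optimised structure has a C7-C6 distance of 2.52 Å at the transition state. The forecast of 2.50 Å for C7-C6 turned out 0.02 Å too short, which counts as a hit. The second new bond comes out with a C4-C1 distance of 2.37 Å. The forecast of 2.22 Å for C4-C1 turned out 0.15 Å too short, which counts as a hit. The finished ring carries a C7-C6 distance of 1.52 Å at the product end of the path and a C4-C1 distance of 1.51 Å.

The next question concerns the bonding at the saddle point. Charges are IAO charges and bond orders are Wiberg bond orders in the IAO basis, at B3LYP-D3(BJ)/def2-SVP. The two new contacts appear as C7-C6 with a bond order of 0.19 at the transition state and C4-C1 with a bond order of 0.24. Among the bonds already present in the partners, the structure has C6-C1 with a bond order of 2.47, C7-N9 with a bond order of 1.26 and N9-C4 with a bond order of 1.34. C7-C6 stands at 19% of its change in bond order, and C4-C1 stands at 23% of its change in bond order. At the transition state, C4-C1 and C7-C6 are about equally far along. The two forming bonds have made 21% of their change in bond order on average at the transition state, and the blind forecast that the transition state would be early holds: the transition state is early.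

Between the two partners, partner A has given up 0.13 e of charge at the transition state, and partner B has taken up 0.13 e of charge at the transition state. C7-C6 makes up 37% of the stretching of the two forming bonds in the imaginary mode, and C4-C1 makes up 63% of the stretching of the two forming bonds in the imaginary mode.

There remain the energies: what each partner pays to reach this geometry, what the step releases overall, and how high the climb is. Energies are given in free energy (harmonic, 1 M) at ωB97M-V/def2-TZVP//B3LYP-D3(BJ)/def2-SVP in the gas phase and a barrier is counted from the complex of the two partners, unless something else is named. Bringing partner A into its geometry at the saddle point takes an electronic distortion energy of partner A of 5.9 kcal/mol at B3LYP-D3(BJ)/def2-SVP in the gas phase. Partner B takes an electronic distortion energy of partner B of 9.9 kcal/mol at B3LYP-D3(BJ)/def2-SVP in the gas phase. Set against these stands an electronic interaction energy of -15.3 kcal/mol between the two distorted partners at the transition state at B3LYP-D3(BJ)/def2-SVP in the gas phase. Over the whole step, the calculation has a reaction energy that comes to -66.4 kcal/mol between the minima at the two ends of the path, in free energy (harmonic, 1 M) at ωB97M-V/def2-TZVP//B3LYP-D3(BJ)/def2-SVP in the gas phase. For the climb itself, the calculation gives an 11.8 kcal/mol barrier above the complex of the two partners, in free energy (harmonic, 1 M) at ωB97M-V/def2-TZVP//B3LYP-D3(BJ)/def2-SVP in the gas phase. The blind forecast of 19.0 kcal/mol for the barrier in free energy (harmonic, 1 M) above the complex of the two partners at ωB97M-V/def2-TZVP//B3LYP-D3(BJ)/def2-SVP in the gas phase turned out 7.2 kcal/mol too high.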